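In the reactant `[CH2:6]=[CH:5][O:9][CH2:3]/[CH:2]=[CH:1]/C1OCCO1` an oxygen atom, O9, links an allyl unit C1, C2, C3 to a vinyl unit C5, C6. The methylene carbon C3 is bonded to O9, and C1 at the other end of the allyl unit carries a dioxolane ring, a five-membered cyclic acetal with two oxygen atoms. C5 and C6 carry only hydrogen. On the way to the product `[CH2:3]=[CH:2][C@H:1]([CH2:6][CH:5]=[O:9])C1OCCO1` the bond C6-C1 forms and the bond O9-C3 breaks. C5-O9 rises to a double bond, and so does C3-C2, while C6-C5 drops to a single bond and C2-C1 drops to a single bond as well. The product therefore holds an aldehyde group, a terminal vinyl group and a new stereocentre at C1 next to the acetal. At the transition state the reacting atoms form a ring of six atoms, and its shape is a boat.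

The forecaster reasoned that the acetal oxygens are not conjugated with the alkene and that they would do little electronically to the new bond. It reasoned that a chair-shaped ring would accommodate the dioxolane group comfortably, whereas a boat should push that group into eclipsing and flagpole-type contacts. The forecaster expected the boat to lie above a chair for that reason, and it expected the unsubstituted aldehyde side to add nothing further. For the reaction energy the forecaster argued that the exchange of a carbon-oxygen single bond and a carbon-carbon double bond for a carbon-carbon single bond and a carbonyl group should release energy. The new stereocentre was expected to cost little against that.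

The convention for the energies comes next: barriers are counted from the reactant at its lowest located minimum; unless something else is named they are given in electronic energy, in the gas phase, at ωB97M-V/def2-TZVP//B3LYP-D3(BJ)/def2-SVP. For the climb to the boat saddle point the calculation gives a barrier of 38.6 kcal/mol in electronic energy above the reactant at its lowest located minimum at ωB97M-V/def2-TZVP//B3LYP-D3(BJ)/def2-SVP in the gas phase. On this height, the blind forecast of 34.0 kcal/mol for the barrier in electronic energy above the reactant at its lowest located minimum at ωB97M-V/def2-TZVP//B3LYP-D3(BJ)/def2-SVP in the gas phase lies 4.6 kcal/mol under the calculated value. Across the step the computed result is a reaction energy of -19.9 kcal/mol in electronic energy between the separate, relaxed molecules of the two sides at ωB97M-V/def2-TZVP//B3LYP-D3(BJ)/def2-SVP in the gas phase. The blind forecast of -17.0 kcal/mol for the reaction energy in electronic energy between the separate, relaxed molecules of the two sides at ωB97M-V/def2-TZVP//B3LYP-D3(BJ)/def2-SVP in the gas phase lies 2.9 kcal/mol over the calculated value.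

The same saddle point can be quoted with other numbers once the level of theory is exchanged: keeping the structures of the saddle point and of the minima on both sides as B3LYP-D3(BJ)/def2-SVP gave them, the barrier in electronic energy above the reactant at its lowest located minimum in the gas phase is 32.9 kcal/mol at B3LYP-D3(BJ)/def2-SVP, 40.3 kcal/mol at M06-2X/def2-TZVP, 36.5 kcal/mol at PBE0-D3(BJ)/def2-SVP, 34.8 kcal/mol at PBE0-D3(BJ)/def2-TZVP and 38.6 kcal/mol at ωB97M-V/def2-TZVP. Set against the level of the geometry itself, in electronic energy in the gas phase, the change from B3LYP-D3(BJ)/def2-SVP to M06-2X/def2-TZVP//B3LYP-D3(BJ)/def2-SVP raises the barrier, counted from the reactant at its lowest located minimum, by 7.4 kcal/mol. With another functional in the same basis, in electronic energy in the gas phase, the change from B3LYP-D3(BJ)/def2-SVP to PBE0-D3(BJ)/def2-SVP//B3LYP-D3(BJ)/def2-SVP raises the barrier, counted from the reactant at its lowest located minimum, by 3.7 kcal/mol. With that functional in the other basis, in electronic energy in the gas phase, the change from B3LYP-D3(BJ)/def2-SVP to PBE0-D3(BJ)/def2-TZVP//B3LYP-D3(BJ)/def2-SVP raises the barrier, counted from the reactant at its lowest located minimum, by 1.9 kcal/mol.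

The medium is the remaining variable. For the first acetonitrile model, going from the gas phase to a conductor-like polarizable continuum model of acetonitrile at B3LYP-D3(BJ)/def2-SVP, in electronic energy, lowers the barrier, counted from the reactant at its lowest located minimum, by 1.5 kcal/mol. For the second, going from the gas phase to the SMD (solvation model based on density) continuum model of acetonitrile at B3LYP-D3(BJ)/def2-SVP, in electronic energy, lowers the barrier, counted from the reactant at its lowest located minimum, by 1.3 kcal/mol. For toluene, going from the gas phase to a conductor-like polarizable continuum model of toluene at B3LYP-D3(BJ)/def2-SVP, in electronic energy, moves the barrier, counted from the reactant at its lowest located minimum, by 0.8 kcal/mol, which counts as about the same. Finally, going from the gas phase to the SMD (solvation model based on density) continuum model of toluene at B3LYP-D3(BJ)/def2-SVP, in electronic energy, moves the barrier, counted from the reactant at its lowest located minimum, by 0.8 kcal/mol, which counts as about the same.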